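`Clc1ccc([C:1]([CH:7]=[C:10]=[O:8])=[O:2])cc1.C[C:6](C(F)(F)F)=[O:9]>>C[C@@:6]1(C(F)(F)F)[O:2][C:1](c2ccc(Cl)cc2)=[CH:7][C:10](=[O:8])[O:9]1`

`FC(F)[C:1]([CH:7]=[C:10]=[O:8])=[O:2].C[C:6](C(F)(F)F)=[O:9]>>C[C@@:6]1(C(F)(F)F)[O:2][C:1](C(F)F)=[CH:7][C:10](=[O:8])[O:9]1`

Taken from left to right as drawn, the one reaction is a [4+2] cycloaddition of an alpha-oxoketene with a carbonyl compound to a 1,3-dioxin-4-one and so is the other.

The one change between the 4-chlorophenyl member and the difluoromethyl member is the group on C1: a 4-chlorophenyl group in the former, a difluoromethyl group in the latter. The left-hand side of each member holds two separate molecules. One is the alpha-oxoketene, in which C1 bears the carbonyl oxygen O2 and is joined through C7 to the ketene unit of C10 and O8. The other is the carbonyl compound, whose carbon C6 carries a methyl group and a trifluoromethyl group and has a double bond to O9. The right-hand side of each member is a single molecule with a six-membered ring, running O2, C1, C7, C10, O9, C6 and back to O2. Two new bonds appear in both members: O2-C6 forms and C10-O9 forms. None of the bonds on the left-hand side is gone on the right-hand side. O2-C1 drops to a single bond, C7-C10 drops to a single bond, C6-O9 drops to a single bond, and C1-C7 rises to a double bond. The changed group sits directly on C1, an atom whose bonds change: on the left-hand side C1 is a carbonyl carbon, and on the right-hand side it is a ring carbon with a double bond to C7. In the 4-chlorophenyl member the chlorine sits further off, on the benzene ring carbon opposite the one bonded to C1.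

Neither the kind of energy nor the medium changes: each number is an electronic reaction energy in the gas phase; the structures of reactants and products were optimised once, at B3LYP-D3(BJ)/def2-SVP, and both levels use them; two reaction energies within 1.0 kcal/mol of each other are too close to call; otherwise the more negative one is named as the lower; either member's reaction energy is a difference between the separate, relaxed molecules of the two sides: right-hand side less left-hand side.

At B3LYP-D3(BJ)/def2-SVP the 4-chlorophenyl member shows a reaction energy of -33.3 kcal/mol, the difluoromethyl member one of -30.8 kcal/mol: the 4-chlorophenyl member is lower in reaction energy by 2.5 kcal/mol.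

At B3LYP-D3(BJ)/def2-TZVP, -24.1 kcal/mol is computed as the reaction energy of the 4-chlorophenyl member, -21.4 kcal/mol as that of the difluoromethyl member: a difference of 2.7 kcal/mol, and the 4-chlorophenyl member lies lower.

The difluoromethyl member's reaction energy less the 4-chlorophenyl member's equals the energy of an exchange on paper, in which the difluoromethyl member's reaction runs forwards and the 4-chlorophenyl member's backwards.

As the level changes, the 4-chlorophenyl member's reaction energy shifts by +9.2 kcal/mol, the difluoromethyl member's by +9.4 kcal/mol; the difference reads +2.5 kcal/mol at B3LYP-D3(BJ)/def2-SVP and +2.7 kcal/mol at B3LYP-D3(BJ)/def2-TZVP and so changes by 0.2 kcal/mol.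

The count for this class covers 824 pairs built from 468 reactions: signs aside, the median is 7.5 kcal/mol for a reaction energy's shift and 0.5 kcal/mol for a difference's change, and 1.0 kcal/mol bounds the change in eight pairs out of ten; for the 551 pairs that can be ranked at B3LYP-D3(BJ)/def2-SVP, the ranking at B3LYP-D3(BJ)/def2-TZVP is the same in 502, reversed in none and too close to call in 49; this pair was itself counted.

On a further pair from this class, no correction is applied: the difference at B3LYP-D3(BJ)/def2-SVP is taken over at B3LYP-D3(BJ)/def2-TZVP, and eight times out of ten that misses by 1.0 kcal/mol or less; of the 551 ranked pairs the ranking survives in 502; for a single reaction energy the median shift is 7.5 kcal/mol, two times the difference's 0.5 kcal/mol or more; the accuracy of either level is not what these counts test.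

This pair: a change of 0.2 kcal/mol in the difference, within the 1.0 kcal/mol that covers eight pairs in ten; and the 4-chlorophenyl member keeps the lower reaction energy from B3LYP-D3(BJ)/def2-SVP to B3LYP-D3(BJ)/def2-TZVP.

How often such an estimate holds was counted on some computed cases of the class; for further cases it may hold less often.

B3LYP-D3(BJ)/def2-TZVP puts the reaction energies too high: on the same geometries ωB97M-V/def2-TZVP gives -30.4 kcal/mol for the 4-chlorophenyl member and -29.0 kcal/mol for the difluoromethyl member.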